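Begin with the groups next to the metal, and read them off this drawing: `CCC[C:7](c1ccc2c(c1)C(C)(C)CO2)=[O:1].[FeH2:6]<-1<-2(<-[NH:5](CC[P]2(C)C)CC[P:2]1(C)C)<-[C-]#[O+]>>CCC[C@H:7](c1ccc2c(c1)C(C)(C)CO2)[O-:1].[FeH+:6]<-1<-2(<-[C-]#[O+])<-[NH:5](CC[P]1(C)C)CC[P:2]2(C)C`

What sits on Fe6 besides the hydrides H6a and H6b? In the starting complex Fe6 bears carbon monoxide and an amine pincer with two dimethylphosphino arms. Ethylene bridges run from N5 to each phosphorus, and N5 carries H5. Across from the complex lies a ketone: C7 bears a propyl chain and a dihydrobenzofuran ring system with a dimethyl carbon, and O1 is the carbonyl oxygen. The step is the shift of a hydride from a pincer complex of iron to a carbonyl group, as far as the ion pair. Which bonds change? As the drawing has it, C7-H6b forms while Fe6-H6b breaks. Both geometries and energies come from a neural network potential named OrbMol v2. The complex was taken as a singlet throughout. This is one step of the cycle, from a complex treated as formed. The two drawn molecules lie together as one complex at the start.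

The forecaster was given the structures, the type of step, the method and a remark on the start, but no number. The forecaster began with the hydride: H6b stood opposite H6a, and that pairing left the Fe6-H6b bond weak and H6b strongly hydridic. The forecaster reasoned that the electron-rich phosphine arms and the amine donor added to this push, while the single carbon monoxide withdrew only modestly, and that the five-coordinate cation left behind gained support from H6a pushing across the open site. The forecaster then turned to H5 on N5, which could reach O1 in a hydrogen bond, polarising the carbonyl and, above all, holding the growing alkoxide against the cation, which made charge separation in the gas phase far cheaper than for free ions. Against this the forecaster set a ketone of poor electrophilicity, fed by the ring oxygen para to C7 and by the alkyl chain, and judged that giving up this donation called for a moderate barrier instead of a nearly free transfer. The forecaster placed the pair a little above the start, a strong carbon-hydrogen bond being gained while charges were separated, though held together by hydrogen bonding and electrostatic attraction. A mildly uphill step, the forecaster concluded, implied a near-central to slightly late saddle point, with H6b well on its way from Fe6 to C7.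

Now to the calculation. OrbMol v2 was fitted to ωB97M-V/def2-TZVPD, and a small network taught at this level on like steps corrected the electronic energies. The electronic energies contain no zero-point energy, while a hydrogen moves in this step. Barriers are counted from the first minimum, as gas-phase electronic energy. What does the step cost? You pay a climb of 7.5 kcal/mol to the saddle point. One arrangement and conformer of the partners was followed, and a lower one may exist. The forecast of 10.0 kcal/mol for the barrier proved 2.5 kcal/mol too high. And the balance of the step? Counted from the start, the final form is 3.4 kcal/mol higher, and the pair then faces a barrier of 4.1 kcal/mol for the way back. The guess for the end minus the start, 4.0 kcal/mol, turned out 0.6 kcal/mol too high.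

Where is H6b on this climb? C7-H6b reads 1.62 Å in the transition state, and Fe6-H6b is 1.64 Å in the transition state. The guess of 1.62 Å for C7-H6b in the transition state met the computed value, and on Fe6-H6b in the transition state the forecaster gave 1.72 Å, which is 0.08 Å too long. What about H5? O1···H5 is 1.76 Å at the saddle, and N5-H5 is 1.03 Å in the transition structure. At the saddle point O1-C7 comes to 1.25 Å. Fe6-N5 is 2.06 Å in the transition state, and Fe6-P2 is 2.19 Å in the transition state. Fe6-H6a is 1.54 Å at the saddle.

What do you have once H6b has reached C7? At the end H5 is still on N5 and holds O1, and the two ions lie together as a pair. The drawing leaves it out, but at the end H6b is still held by Fe6 as well. No bond lengths are given for the start and the end, as too few were checked.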